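`CC(C)(N)[CH:2]([OH:7])[CH:6]=[O:9]`

C2 carries a hydroxyl group, O7 with H7, and one hydrogen, H2, and right beside it stands the aldehyde carbon C6, double-bonded to O9: `CC(C)(N)[CH:2]([OH:7])[CH:6]=[O:9]>>CC(C)(N)[C:2](=[O:7])[CH2:6][OH:9]`. Sorted by what happens to the bonds, this step stands with steps that start from one molecule, from two public data sets, recomputed alike, in which likewise a carbon-hydrogen bond forms, a hydrogen-oxygen bond forms, a carbon-hydrogen bond breaks, a hydrogen-oxygen bond breaks, a carbon-oxygen single bond becomes a double bond and a carbon-oxygen double bond becomes a single bond. Membership goes by the changing bonds and by which of them share an atom, not by what else the molecule bears; the largest member has 10 non-hydrogen atoms.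

The reactant, `CC(C)(N)[CH:2]([OH:7])[CH:6]=[O:9]`, is an open-chain hydroxy aldehyde. C6 sits at the end of the chain and has one hydrogen of its own besides H2's neighbour carbon C2. On the far side of C2 stands a carbon with two methyl groups and an amino group, and that carbon has no hydrogen. C2-H2 breaks and C6-H2 forms, which carries H2 across from one carbon to its neighbour. O7-H7 breaks and O9-H7 forms, which carries H7 from one oxygen to the other. C2-O7 rises to a double bond, and C6-O9 drops to a single bond. At the saddle point the reacting atoms C2, H2, C6, O9, H7 and O7 form a ring of six atoms. Reactant and product are isomers: one molecule goes in, one comes out. The product, `CC(C)(N)[C:2](=[O:7])[CH2:6][OH:9]`, is a hydroxy ketone, with C2 as the ketone carbon and C6 as a methylene carbon that bears the new hydroxyl group.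

Geometries from B3LYP-D3(BJ)/def2-SVP; on them electronic energies in the gas phase, barriers from the minimum at the reactant end of the path. From B3LYP/def2-SVP to B3LYP-D3(BJ)/def2-SVP this step's barrier goes from 38.6 kcal/mol to 39.2 kcal/mol: by +0.6 kcal/mol. Of its class 80 steps are computed alike: for them that move has a median of -0.5 kcal/mol, and eight of ten lie between -1.2 kcal/mol and +0.1 kcal/mol: this step lies over the upper end of that span. In the median the class hardly moves, by -0.5 kcal/mol: what matters is the allowance; take the barrier at B3LYP/def2-SVP of a next step computed alike and add the median of its class; the barrier at B3LYP-D3(BJ)/def2-SVP should lie within 0.7 kcal/mol of that: eight of ten or more of the counted steps lay inside. This step's own barriers, 38.6 kcal/mol at B3LYP/def2-SVP and 39.2 kcal/mol at B3LYP-D3(BJ)/def2-SVP, differ by 0.6 kcal/mol; the sum with the median, 38.1 kcal/mol, is 1.1 kcal/mol off, outside the allowance; on this step the median added makes the miss larger, not smaller. This step is itself among the 80 steps counted.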